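`FC(F)(F)/[C:4]([CH+][CH:3]=[CH2:6])=[CH:2]\F`

As drawn, a trifluoromethyl group sits on C4, the carbon next to the reacting terminus C2, and C2 itself carries a fluorine and a hydrogen: `FC(F)(F)/[C:4]([CH+][CH:3]=[CH2:6])=[CH:2]\F>>FC(F)(F)[C:4]1=C[CH+:3][CH2:6][C@@H:2]1F`. The step drawn here, read from left to right, is a 4 pi electrocyclic ring closure of a pentadienyl cation. The reactant is an open chain of five carbons with a single positive charge, and the trifluoromethyl group and the fluorine are its only substituents other than hydrogen. C2 and C4 share one carbon-carbon double bond, and the drawing places the fluorine on C2 cis to the trifluoromethyl group on C4. C3 and C6 share the other double bond. Between C4 and C3 stands the formally cationic carbon, which carries no label and bears one hydrogen. C3 also bears one hydrogen. C6 is the methylene end of the chain, with two hydrogens and no other group, so the two termini that meet are a methine carbon carrying fluorine and an unsubstituted methylene carbon. Four bonds change between the drawn structures. C6-C2 forms and closes a five-membered carbocycle. C6-C3 drops to a single bond, and C4-C2 drops to a single bond. In the ring, C2 is a saturated carbon bearing fluorine and hydrogen, drawn as a defined stereocentre, and C6 is a ring methylene. C4 retains the trifluoromethyl group and now holds a double bond to the carbon that carried the formal charge in the open chain. The formal positive charge of the product is drawn on C3. Barriers from the reactant at its lowest located minimum, in electronic energy, in the gas phase, on geometries optimised at B3LYP-D3(BJ)/def2-SVP. This step's barrier is 14.3 kcal/mol at B3LYP-D3(BJ)/def2-SVP and 11.4 kcal/mol at ωB97M-V/def2-TZVP: it moves by -2.9 kcal/mol. The class's own record, 87 steps computed alike: a median move of -2.1 kcal/mol, eight of ten from -4.3 kcal/mol to -0.3 kcal/mol: this step lies inside that span. What to allow for on a next step of this class computed alike: 2.2 kcal/mol around the barrier at B3LYP-D3(BJ)/def2-SVP with the class's median added, as in eight of ten or more of these steps. For this step too the sum came within the allowance: 12.2 kcal/mol, 0.8 kcal/mol from its barrier at ωB97M-V/def2-TZVP; with nothing added the two barriers lie 2.9 kcal/mol apart; this step is one of the 87 steps counted.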